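`CC(=O)[CH:6]=[N+:1]=[N-:7].CC[C:9]#[C:8]C>>CC[C:9]1=[C:8](C)[N:7]=[N:1][C@H:6]1C(C)=O`

`[CH2:6]=[N+:1]=[N-:7].CC[C:9]#[C:8]C>>CC[C:9]1=[C:8](C)[N:7]=[N:1][CH2:6]1`

One class holds both reactions shown: taken from left to right as drawn, either one is a 1,3-dipolar cycloaddition of a diazo compound to an alkyne.

The acetyl member and the hydrogen member have the same alkyne on the left-hand side: C8 and C9 are joined by a triple bond, with a methyl group on C8 and an ethyl group on C9. Beside it stands a diazo compound, a chain of C6, N1 and N7 with a positive formal charge on N1 and a negative one on N7. The right-hand side of each member is one molecule, a ring of five atoms in the sequence C6, N1, N7, C8, C9. This ring has two bonds that the left-hand side lacks: C6-C9 forms, and N7-C8 forms. C6-N1 drops to a single bond, and C9-C8 is a double bond on the right-hand side. The formal charges on N1 and N7 are gone. The one group that differs sits on C6, an atom whose bonds change. In the acetyl member, C6 carries an acetyl group and one hydrogen on both sides, with the carbonyl carbon bonded directly to C6 and outside the ring on the right-hand side. In the hydrogen member, a hydrogen takes the place of that acetyl group, and C6 carries two hydrogens on both sides.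

Two reaction energies within 1.0 kcal/mol of each other are too close to call; otherwise the more negative one is named as the lower; structures are not part of the comparison: reactants and products are those optimised at B3LYP-D3(BJ)/def2-SVP for both levels; both reaction energies are defined alike: the difference between the separate, relaxed molecules of the two sides, with the left-hand side subtracted; only the level changes; the reaction energies stay electronic and in the gas phase.

The acetyl member has a reaction energy of -38.7 kcal/mol at B3LYP/def2-SVP, the hydrogen member one of -47.0 kcal/mol; the difference comes to 8.3 kcal/mol, and the lower value belongs to the hydrogen member.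

Taken at B3LYP-D3(BJ)/def2-SVP, the reaction energy is -47.0 kcal/mol in the acetyl member's case and -53.1 kcal/mol in the hydrogen member's: a difference of 6.1 kcal/mol, and the hydrogen member lies lower.

The hydrogen member's reaction energy less the acetyl member's equals the energy of an exchange on paper, in which the hydrogen member's reaction runs forwards and the acetyl member's backwards.

From B3LYP/def2-SVP to B3LYP-D3(BJ)/def2-SVP, -8.3 kcal/mol is the shift of the acetyl member's reaction energy and -6.1 kcal/mol that of the hydrogen member's; the difference reads -8.3 kcal/mol at B3LYP/def2-SVP and -6.1 kcal/mol at B3LYP-D3(BJ)/def2-SVP and so changes by 2.2 kcal/mol.

From 491 reactions of this class 566 pairs were formed and counted: by size, reaction energies shift by 6.8 kcal/mol in the median and differences change by 0.8 kcal/mol; eight in ten differences change by no more than 1.6 kcal/mol; a lower member can be named at B3LYP/def2-SVP in 415 pairs: at B3LYP-D3(BJ)/def2-SVP the same member is lower in 372, the other in 7, and the call is too close in 36; this pair is one of the pairs counted for the class.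

If a further pair from the class is to be judged, take the difference as it stands at B3LYP/def2-SVP and use that value at B3LYP-D3(BJ)/def2-SVP: eight pairs out of ten stay within 1.6 kcal/mol; in 372 of the 415 ranked pairs the lower member stays the same; for a single reaction energy the median shift is 6.8 kcal/mol: at least twice a difference's 0.8 kcal/mol; the accuracy of either level is not what these counts test.

For this pair the rule is off by 2.2 kcal/mol, a miss outside the 1.6 kcal/mol that covers eight pairs in ten; the ranking is the same both times: the hydrogen member lies lower at B3LYP/def2-SVP and at B3LYP-D3(BJ)/def2-SVP.

How often such an estimate holds was counted on some computed cases of the class; for further cases it may hold less often.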